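Here is the problem as it is set. Take the step `[H]/N=[C:1]1\OC[C@@H:9]1[NH2:8]>>[H]/N=[C:1]1\OC[CH-:9][NH2+:8]1`, treated at B3LYP/def2-SVP on geometries from B3LYP-D3(BJ)/def2-SVP in the gas phase. How large is the barrier, as electronic energy, counted from the minimum at the reactant end of the path? And how long is each forming or breaking bond at the transition state?

Start with the drawing. You have a ring of four atoms, and the amino nitrogen N8 sits on ring carbon C9. N8-C1 forms. C9-C1 breaks. So N8 enters the ring, which now has five atoms, and the product is drawn with a positive nitrogen next to a negative carbon. What kind of transition state is this? The three reacting atoms make a ring of three.

What would you expect without a computer? The forecaster reasoned that leaving a negative charge on carbon, mistakenly taken to be bare with nothing around to steady it (the positive nitrogen next to it does steady it somewhat), should make the product costly, the transition state late and the barrier large. For such a transition state the forecaster expected the new bond to be fairly short and the old one considerably stretched.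

Now the numbers at this level. On the energy: the blind forecast of 52.0 kcal/mol for the barrier in electronic energy above the minimum at the reactant end of the path at B3LYP/def2-SVP//B3LYP-D3(BJ)/def2-SVP in the gas phase came out 13.4 kcal/mol too low. On the forming bond: the blind forecast of 1.85 Å for N8-C1 at the transition state came out 0.25 Å too long. On the breaking bond: the forecast of 2.05 Å for C9-C1 came out 0.32 Å too long. Where on the path does the saddle point lie? The calculation says that the transition state is central.

To sum up, the barrier is 65.4 kcal/mol in electronic energy, counted from the reactant, at B3LYP/def2-SVP in the gas phase. At the saddle point N8-C1 is 1.60 Å and C9-C1 is 1.73 Å.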